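What sits on the reacting atoms? In the diene `Br/[CH:5]=[CH:3]/[CH:4]=[CH2:9]` a bromine stands on C5, one end of the four-carbon chain, while the other end, C9, is a plain methylene carbon. In the partner `O=C[C:8](Br)=[CH2:1]` the carbon C8 bears both a bromine and the aldehyde group, and C1 is an unsubstituted methylene end.

Which bonds must change? The product `O=C[C@:8]1(Br)[CH2:9][CH:4]=[CH:3][C@H:5](Br)[CH2:1]1` holds a six-membered ring. C9-C8 forms and C5-C1 forms. C4-C3 rises to a double bond, while C9-C4, C3-C5 and C8-C1 each drop to a single bond. In the calculation the reacting atoms form a ring of six atoms at the saddle point, with the shape endo and the diene s-cis.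

How high would one put the climb from the structures alone? The forecaster reasoned that the aldehyde group and the bromine on C8 make the double bond of that partner receptive to the diene. It reasoned that the barrier should therefore lie somewhat under that of a plain diene with a plain alkene. The forecaster thought that the two groups gathered on C8 and the bromine on the diene's end would push the barrier back up.

What would one expect for the energy released? The forecaster argued that trading two pi bonds for two sigma bonds in a relaxed six-membered ring should release much energy. It reasoned that the halogens and the aldehyde group would trim this slightly.

A convention is needed now: unless something else is named, an energy here is an electronic energy at ωB97M-V/def2-TZVP on geometries from B3LYP-D3(BJ)/def2-SVP in the gas phase, and a barrier is counted from the separated molecules.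

For the climb to the saddle point, the calculation gives a barrier of 16.7 kcal/mol in electronic energy above the separated molecules at ωB97M-V/def2-TZVP//B3LYP-D3(BJ)/def2-SVP in the gas phase. The blind forecast of 19.0 kcal/mol for the barrier in electronic energy above the separated molecules at ωB97M-V/def2-TZVP//B3LYP-D3(BJ)/def2-SVP in the gas phase lies 2.3 kcal/mol over the calculated value.

The product side comes next, with a -49.9 kcal/mol reaction energy in electronic energy between the separate, relaxed molecules of the two sides at ωB97M-V/def2-TZVP//B3LYP-D3(BJ)/def2-SVP in the gas phase. On this quantity, the blind forecast of -33.0 kcal/mol for the reaction energy in electronic energy between the separate, relaxed molecules of the two sides at ωB97M-V/def2-TZVP//B3LYP-D3(BJ)/def2-SVP in the gas phase lies 16.9 kcal/mol over the calculated value.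

What does the same saddle point give at other levels? With the saddle point and the minima on both sides kept as optimised at B3LYP-D3(BJ)/def2-SVP, the barrier in electronic energy above the separated molecules in the gas phase comes to 9.6 kcal/mol at B3LYP-D3(BJ)/def2-SVP, 9.3 kcal/mol at B3LYP-D3(BJ)/6-31G(d), 13.4 kcal/mol at B3LYP-D3(BJ)/def2-TZVP, 12.9 kcal/mol at M06-2X/6-31G(d) and 16.7 kcal/mol at ωB97M-V/def2-TZVP.

Each can be held against the level of the geometry. Set against B3LYP-D3(BJ)/def2-SVP, B3LYP-D3(BJ)/6-31G(d)//B3LYP-D3(BJ)/def2-SVP moves the barrier, counted from the separated molecules, by 0.3 kcal/mol, which counts as about the same, both in electronic energy in the gas phase. With the triple-zeta basis, set against B3LYP-D3(BJ)/def2-SVP, B3LYP-D3(BJ)/def2-TZVP//B3LYP-D3(BJ)/def2-SVP raises the barrier, counted from the separated molecules, by 3.8 kcal/mol, both in electronic energy in the gas phase. For the other functional, set against B3LYP-D3(BJ)/def2-SVP, M06-2X/6-31G(d)//B3LYP-D3(BJ)/def2-SVP raises the barrier, counted from the separated molecules, by 3.3 kcal/mol, both in electronic energy in the gas phase.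

What does a surrounding medium do to the number? Going from the gas phase to a conductor-like polarizable continuum model of toluene at B3LYP-D3(BJ)/def2-SVP, in electronic energy, moves the barrier, counted from the separated molecules, by 0.7 kcal/mol, which counts as about the same. Going from the gas phase to the SMD (solvation model based on density) continuum model of toluene at B3LYP-D3(BJ)/def2-SVP, in electronic energy, moves the barrier, counted from the separated molecules, by 0.4 kcal/mol, which counts as about the same. Acetonitrile is the second medium: going from the gas phase to a conductor-like polarizable continuum model of acetonitrile at B3LYP-D3(BJ)/def2-SVP, in electronic energy, raises the barrier, counted from the separated molecules, by 1.5 kcal/mol. Going from the gas phase to the SMD (solvation model based on density) continuum model of acetonitrile at B3LYP-D3(BJ)/def2-SVP, in electronic energy, moves the barrier, counted from the separated molecules, by 1.0 kcal/mol, which counts as about the same.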